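The forecaster reasoned that the nitrile imine would add across the carbon-carbon double bond and close a five-membered ring. I start from that thought and read the drawing with care.

The step drawn here, read from left to right, is a 1,3-dipolar cycloaddition of a nitrile imine to an alkene.

Partner A is `C[N-:7][N+:4]#[C:3]C(=O)OC`, which bears C3, N4 and N7, and partner B is `[CH2:6]=[C:8](C#N)C#N`, which bears C6 and C8.

I go through partner A atom by atom. C3 carries the ester group and stands triply bonded to N4 as drawn. N4 bears the formal positive charge. N7 bears the formal negative charge and a methyl group. Now partner B. C8 carries two cyano groups, and C6 is the methylene end. Two bonds form, C3-C8 and N7-C6. As drawn, C8-C6 drops to a single bond. C3-N4 is triple on the left and double on the right. The product ring holds C3, N4, N7, C6 and C8, which makes five atoms. I commit to that reading.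

Now the forecaster's logic. The forecaster reasoned that C6 would be the electrophilic end of the alkene. It reasoned that N7 would be the nucleophilic end of the dipole. The forecaster argued that the two cyano groups on C8 would stabilise the negative charge that should build there. The forecaster expected N7-C6 to be short at the transition state, and it expected C3-C8 to be still very long. The ester group on C3 should slow the addition somewhat. The forecaster judged that the alkene would be poor enough in electrons to keep the interaction favourable. The forecaster guessed a figure for the barrier above the preformed complex. The forecaster expected the transition state to be early because ring formation should release much energy and the charge should be stabilised.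

I leave the forecast there and turn to the calculation. What kind of path is this? The path runs in one stage. The saddle point has a single imaginary frequency of 277i cm-1.

How high is the climb? I fix the terms for that first: unless something else is named, an energy here is an electronic energy at ωB97M-V/def2-TZVP on geometries from B3LYP-D3(BJ)/def2-SVP in the gas phase, and a barrier is counted from the complex of the two partners. With the saddle point and the minima on both sides kept as optimised at B3LYP-D3(BJ)/def2-SVP, the barrier in electronic energy above the complex of the two partners in the gas phase comes to 6.3 kcal/mol at B3LYP-D3(BJ)/def2-SVP, 7.6 kcal/mol at M06-2X/6-31G(d), 8.9 kcal/mol at M06-2X/def2-TZVP, 4.5 kcal/mol at PBE0-D3(BJ)/def2-SVP and 8.0 kcal/mol at ωB97M-V/def2-TZVP. The blind forecast of 9.0 kcal/mol for the barrier in electronic energy above the complex of the two partners at ωB97M-V/def2-TZVP//B3LYP-D3(BJ)/def2-SVP in the gas phase was 1.0 kcal/mol too high, which counts as a hit.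

I also want the energy of the whole step. Between its two ends the calculation puts a reaction energy in electronic energy between the minima at the two ends of the path at ωB97M-V/def2-TZVP//B3LYP-D3(BJ)/def2-SVP in the gas phase that comes to -57.9 kcal/mol.

Next I measure the forming bonds, one at a time. The optimised saddle point has C3-C8 measuring 2.52 Å at the transition state. The forecast of 2.75 Å for C3-C8 was 0.23 Å too long. The second bond comes out with N7-C6 measuring 2.14 Å. The forecast of 2.05 Å for N7-C6 was 0.09 Å too short, which counts as a hit. For scale, the finished ring has C3-C8 measuring 1.55 Å at the product end of the path and N7-C6 measuring 1.46 Å.

Which orbital pair is the closer one? The gap from the HOMO of partner A to the LUMO of partner B at B3LYP-D3(BJ)/def2-SVP, 3.5 eV, is smaller than the gap from the HOMO of partner B to the LUMO of partner A at B3LYP-D3(BJ)/def2-SVP, 7.4 eV.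

What does bending the partners cost? The electronic distortion energy of partner B at B3LYP-D3(BJ)/def2-SVP in the gas phase, 4.3 kcal/mol, is smaller than that of partner A, 10.7 kcal/mol. Next comes an electronic interaction energy of -18.6 kcal/mol between the two distorted partners at the transition state at B3LYP-D3(BJ)/def2-SVP in the gas phase.

Where does the charge go? For this and for the bonds I need one definition: the charges are IAO charges and the bond orders are of Wiberg's kind, in the IAO basis, at B3LYP-D3(BJ)/def2-SVP. Partner A has given up 0.20 e of charge at the transition state, and partner B has taken up 0.20 e of charge at the transition state.

Now the bond orders at the saddle point. The forming pair shows a bond order of 0.16 for C3-C8 at the transition state and a bond order of 0.33 for N7-C6. The other three bonds on my list show a bond order of 2.11 for C3-N4, a bond order of 1.49 for C8-C6 and a bond order of 1.46 for N7-N4.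

How far has each forming bond come? C3-C8 stands at 17% of its change in bond order. N7-C6 stands at 31% of its change in bond order. The two forming bonds have made 24% of their change in bond order on average. The calculation also assigns a synchronicity of 0.69 at the transition state.

That leaves the position of the saddle point on the path. The blind forecast that the transition state would be early holds: the transition state is early.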